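`O=S(=O)(c1ccccc1)[N:9]=[N+:4]=[N-:3].CC(=O)O[CH:6]=[CH2:1]`

The ring to watch has five atoms: N9, N4 and N3 from the azide, C6 and C1 from the alkene. The reaction as drawn is `O=S(=O)(c1ccccc1)[N:9]=[N+:4]=[N-:3].CC(=O)O[CH:6]=[CH2:1]>>CC(=O)O[C@@H:6]1[N:9](S(=O)(=O)c2ccccc2)[N:4]=[N:3][CH2:1]1`. As drawn, from left to right, this step is a 1,3-dipolar cycloaddition of an azide to an alkene.

In the azide the three nitrogens stand in a chain, N9 joined to N4 and N4 joined to N3. N9 also carries the benzenesulfonyl group, and N3 is the open end of the chain. N4, in the middle, bears a formal positive charge, and N3 bears a formal negative charge. In the alkene, C6 carries the oxygen of the acetate group and C1 is the methylene end.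

Two bonds form. N9-C6 ties the nitrogen with the sulfonyl group to the carbon with the acetate oxygen. N3-C1 ties the open end of the chain to the methylene end. C6-C1 drops to a single bond. N9-N4 drops to a single bond too. In the drawn product the five atoms make up a ring with no formal charges on it, and N4 and N3 are the two ring nitrogens joined by a double bond. N9 carries the sulfonyl group and C6 carries the acetate oxygen, so the two groups stand on neighbouring ring atoms.

Throughout, the level is B3LYP-D3(BJ)/def2-SVP in the gas phase and the energies are given in electronic energy, unless something else is named; a barrier is counted from the complex of the two partners. Bond orders are Wiberg bond orders in the IAO basis and charges are IAO charges.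

The two distances to read are N9-C6 and N3-C1. At 3% of the stretch of the path in which the bonds change the electronic energy at B3LYP-D3(BJ)/def2-SVP in the gas phase is 9.7 kcal/mol above the complex of the two partners, with N9-C6 at 2.54 Å (bond order 0.05), N3-C1 at 2.55 Å (0.06).

Where does the transition state lie? The transition state comes at 42% of the stretch of the path in which the bonds change.

How high does the energy stand there? The calculation gives a barrier of 18.9 kcal/mol in electronic energy above the complex of the two partners at B3LYP-D3(BJ)/def2-SVP in the gas phase. Beside it stands a barrier of 24.3 kcal/mol in electronic energy above the complex of the two partners at ωB97M-V/def2-TZVP//B3LYP-D3(BJ)/def2-SVP in the gas phase.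

How far have the bonds come at that point? Judged by how far the bond changes have come at the transition state, 36% on average (under 40% early, over 60% late), the transition state is early; the per cent of the stretch says where it lies on the way, which is another measure.

Which of the two new bonds has come further there? N3-C1 is further along than N9-C6 at the transition state.

Do N9-C6 and N3-C1 change together or one after the other? Along the path N3-C1 changes before N9-C6. Bond by bond, N3-C1 is half changed at 45% of the stretch of the path in which the bonds change, and N9-C6 is half changed at 64% of that stretch. The path runs in one stage.

N9-C6 and N3-C1 are again the bonds to read. At 73% of the stretch of the path in which the bonds change the electronic energy at B3LYP-D3(BJ)/def2-SVP in the gas phase is 7.4 kcal/mol above the complex of the two partners, with N9-C6 at 1.94 Å (bond order 0.59), N3-C1 at 1.60 Å (0.88). The point at 73% of that stretch is not the path's end: its energy stands 27.0 kcal/mol above the minimum at the product end of the path. The step has a reaction energy in electronic energy between the minima at the two ends of the path at B3LYP-D3(BJ)/def2-SVP in the gas phase that comes to -19.6 kcal/mol.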